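The forecaster thought of the ketene end of this chain ahead of anything else. We put the step on the board so that we can all follow that thought: `CC(C)(C)/[CH:4]=[CH:9]/[CH:5]=[CH:2]\[CH:3]=[C:7]=O>>CC(C)(C)[C@@H:4]1[CH:9]=[CH:5][CH:2]=[CH:3][C:7]1=O`. The step drawn here, read from left to right, is a six-electron ring closure of a dienylketene to a cyclohexa-2,4-dienone.

Let us read the drawing slowly. The tert-butyl group stands on C4, and the oxygen stands on C7. Between these two carbons the chain runs through C9, C5, C2 and C3. The drawn product is a six-membered ring. Its new bond is C7-C4. C3-C2 and C5-C9 each rise to a double bond, while C7-C3, C2-C5 and C9-C4 each drop to a single bond. We now have the atoms in view, so we can walk through the forecaster's argument.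

The forecaster reasoned that the central ketene carbon C7 should be strongly electrophilic. The forecaster argued that the closing terminus could reach C7 while the chain stayed in conjugation. The forecaster pictured C4 as a nucleophilic end reaching toward an acceptor. The forecaster assumed that the tert-butyl group would push electron density into the terminal alkene and help that attack. All of this should put the barrier below what a plain all-carbon triene would need. The forecaster also reasoned that the attraction between the two ends should be felt at a distance. The forming bond would then be long at the saddle point, and that saddle point should be early, with the structure closer to the open chain than to the closed ketone.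

Now we turn to the calculation and take the questions one at a time. What does the path look like? Here, the path has a single stage. The frequency analysis gives a single imaginary frequency of 461i cm-1.

How far apart are the closing ends? The optimised structures give C7-C4 at 1.53 Å at the product end of the path and C7-C4 at 2.23 Å at the transition state. The forecast of 2.25 Å for C7-C4 is 0.02 Å longer than the calculated value and counts as a hit.

To judge how far the bonds have moved, we need a yardstick: by bond order is meant the Wiberg bond order in the IAO basis, by charge the IAO charge, at B3LYP-D3(BJ)/def2-SVP. The new bond carries a C7-C4 bond order of 0.29 at the transition state, and C7-C4 stands at 29% of its change in bond order. Around the chain we write a C3-C2 bond order of 1.29 beside a C5-C9 bond order of 1.28. The remaining three entries on our board are a C7-C3 bond order of 1.45, a C2-C5 bond order of 1.54 and a C9-C4 bond order of 1.55. The blind forecast that the transition state would be early holds: this is an early transition state.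

That leaves the energies, and we fix their convention: energies are given in electronic energy at ωB97M-V/def2-TZVP//B3LYP-D3(BJ)/def2-SVP in the gas phase, unless something else is named, and a barrier is counted from the minimum at the reactant end of the path. Across the whole step the calculation has a reaction energy in electronic energy between the minima at the two ends of the path at ωB97M-V/def2-TZVP//B3LYP-D3(BJ)/def2-SVP in the gas phase that comes to -26.8 kcal/mol.

Next we ask what a surrounding continuum does. Going from the gas phase to the SMD (solvation model based on density) continuum model of toluene at B3LYP-D3(BJ)/def2-SVP, in electronic energy, moves the barrier, counted from the reactant at its lowest located minimum, by 0.4 kcal/mol, which counts as about the same. Going from the gas phase to the SMD (solvation model based on density) continuum model of acetonitrile at B3LYP-D3(BJ)/def2-SVP, in electronic energy, moves the barrier, counted from the reactant at its lowest located minimum, by 0.4 kcal/mol, which counts as about the same.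

Finally, we set the functionals and basis sets side by side. The barrier in electronic energy above the minimum at the reactant end of the path in the gas phase, always with the saddle point and the minima on both sides as optimised at B3LYP-D3(BJ)/def2-SVP, comes to 7.9 kcal/mol at B3LYP-D3(BJ)/def2-SVP, 9.2 kcal/mol at B3LYP-D3(BJ)/def2-TZVP, 11.8 kcal/mol at ωB97X-D/6-311+G(d,p), 12.4 kcal/mol at ωB97X-D/def2-TZVP and 11.9 kcal/mol at ωB97M-V/def2-TZVP. The blind forecast of 15.0 kcal/mol for the barrier in electronic energy above the minimum at the reactant end of the path at ωB97M-V/def2-TZVP//B3LYP-D3(BJ)/def2-SVP in the gas phase lies 3.1 kcal/mol over the calculated value.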